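`N#CC[C@H:4]1[CH:1]=[CH:9][CH2:3][S@@:2](=O)[O:5]1`

A cyanomethyl group sits on C4 and a doubly bonded oxygen on S2, and both groups stand at reacting atoms in the reaction as drawn, `N#CC[C@H:4]1[CH:1]=[CH:9][CH2:3][S@@:2](=O)[O:5]1>>N#CC/[CH:4]=[CH:1]\[CH:9]=[CH2:3].O=[S:2]=[O:5]`. The step drawn here, read from left to right, is a retro-hetero-Diels-Alder loss of sulfur dioxide from a sultine to a diene. The reactant `N#CC[C@H:4]1[CH:1]=[CH:9][CH2:3][S@@:2](=O)[O:5]1` is a six-membered ring of C4, C1, C9, C3, S2 and O5. C4 is a stereocentre carrying one hydrogen, the cyanomethyl group, O5 and C1. S2 is a stereocentre as well, carrying O5, C3 and the oxygen outside the ring. C3 is a methylene group between S2 and C9, and the double bond of the ring lies between C1 and C9. In this step C3-S2 and C4-O5 break, which opens the ring at both of its links from carbon to the sulfur-oxygen unit. C1-C9 drops to a single bond. C3-C9 and C1-C4 each rise to a double bond in the diene `[CH2:3]=[CH:9]/[CH:1]=[CH:4]\CC#N`, where C3 is a methylene end and C4 carries one hydrogen and the cyanomethyl group, drawn cis to C9. O5-S2 rises to a double bond in `O=S=O`, whose sulfur now bears two doubly bonded oxygens. At the saddle point the reacting atoms form a ring of six atoms, and its shape is exo. B3LYP-D3(BJ)/def2-SVP for energies, geometries and harmonic frequencies alike, an ideal gas at 298.15 K and 1 atm; in this class one molecule passes through the saddle point, and barriers count from the reactant at its lowest located minimum. Zero-point energy, thermal enthalpy and entropy all change on the way up; the first two changes, and minus the temperature times the third, make the electronic barrier a free energy of activation. For this step the calculation gives 24.1 kcal/mol in electronic energy and 22.3 kcal/mol in free energy: its correction is -1.8 kcal/mol. By itself the entropy term is -0.2 kcal/mol: on one molecule's way to the saddle point, translation and nearly all rotation stay as they were. 324 of this class's steps give a median correction of -1.9 kcal/mol; their middle four fifths span -2.3 kcal/mol to -1.2 kcal/mol; the step told here lies inside that range. An estimate for a further step of the class: its electronic barrier with 1.9 kcal/mol taken off, give or take 0.7 kcal/mol; at least four counted steps in five bear that out. Applied here the rule yields 22.2 kcal/mol, the calculation 22.3 kcal/mol; that leaves 0.1 kcal/mol, which is inside the margin.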